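`C[C:4](=[CH2:7])[C:9](C)=[CH2:2].CC[C:3](C)=[S:6]`

Ring of six reacting atoms where the bonds change, taken in order round it: C7, C4, C9, C2, S6, C3. These labels stand in the reaction as drawn: `C[C:4](=[CH2:7])[C:9](C)=[CH2:2].CC[C:3](C)=[S:6]>>CC[C@:3]1(C)[CH2:7][C:4](C)=[C:9](C)[CH2:2][S:6]1`. As drawn, from left to right, this step is a hetero-Diels-Alder reaction of a diene with a thiocarbonyl compound. Two molecules on the left. The diene has its two double bonds, C7-C4 and C9-C2, linked through the single bond C4-C9; C7 and C2 are its methylene ends, and C4 and C9 each carry a methyl group. The partner is a thioketone: S6 is double-bonded to C3, and C3 carries a methyl group and an ethyl group. One molecule on the right, a six-membered sulfur heterocycle with one carbon-carbon double bond. Two bonds are new there: C7-C3 forms, joining one methylene end of the diene to the thiocarbonyl carbon, and C2-S6 forms, joining the other methylene end to sulfur. Gone from the product side are the three old double bonds: C7-C4 drops to a single bond, C9-C2 drops to a single bond, and C3-S6 drops to a single bond, while C4-C9 rises to a double bond. C3 is now a stereocentre, drawn with one configuration, and the two methyl groups on C4 and C9 stand on the ring's double bond. Energies, geometries and harmonic frequencies alike come from B3LYP-D3(BJ)/def2-SVP, gas phase; for both reaction energies the reactant side's energy is taken off the product side's: a difference between the separate, relaxed molecules of the two sides; the class is one in which two molecules become one. This step's reaction energy is -36.5 kcal/mol in electronic energy and -32.7 kcal/mol with zero-point energy: a correction of +3.8 kcal/mol. Every vibration keeps some energy even at absolute zero, its zero-point energy, and the correction is the change of that energy; two molecules end as one, so free motion has turned into further vibrations, and the product side holds more zero-point energy. Class aside, over 30,156 computed steps in which two molecules become one, none larger than 28 non-hydrogen atoms, the corrections have +4.5 kcal/mol as their median, and four in five of them lie from +3.4 kcal/mol to +5.6 kcal/mol; where no class is known, the rule by the count of molecules serves: add 4.5 kcal/mol to the electronic reaction energy and keep a margin of 1.1 kcal/mol. That margin comes from the classes counted, most of them cycloadditions, and holds less often outside them. Taken by itself, this class has 160 counted steps with a median correction of +3.9 kcal/mol, and +3.1 kcal/mol to +4.7 kcal/mol holds four in five; this step lies inside that range. The reaction energy with zero-point energy of a further step of this class is estimated as its electronic reaction energy plus 3.9 kcal/mol, the margin being 0.8 kcal/mol, and at least four in five of the counted corrections lie that near the median; what the margin covers is the correction's spread, not the error of a reaction energy. On this step, by the count of molecules alone, -36.5 kcal/mol plus 4.5 kcal/mol gives -32.0 kcal/mol, which lies 0.7 kcal/mol from the computed -32.7 kcal/mol: inside the count's margin of 1.1 kcal/mol. By the class's rule the estimate is -36.5 kcal/mol plus 3.9 kcal/mol, or -32.6 kcal/mol: a gap of 0.1 kcal/mol to the computed -32.7 kcal/mol, inside that rule's margin of 0.8 kcal/mol; the nearer estimate is the class's.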